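In `CCOC(=O)[C:2]#[N+:9][S-:4]` an ethyl ester group sits on C2, which is triply bonded to N9; N9 carries a formal positive charge and the terminal S4 a formal negative one. In `C[C:5](C)=[CH:7]C=O`, an unsaturated aldehyde, two methyl groups sit on C5, and C7, the other carbon of the carbon-carbon double bond, carries one hydrogen and a formyl group. The product side is one molecule, `CCOC(=O)[C:2]1=[N:9][S:4][C@@H:7](C=O)[C:5]1(C)C`. The step drawn here, read from left to right, is a 1,3-dipolar cycloaddition of a nitrile sulfide to an alkene. The product is a five-membered ring of C2, N9, S4, C7 and C5, and it has no formal charges as drawn. Two bonds are new: C2-C5 forms between the carbon bearing the ester group and the carbon bearing the two methyl groups, and S4-C7 forms between the sulfur and the carbon bearing the formyl group. No bond is gone outright. C5-C7 drops to a single bond, and the triple bond C2-N9 of the reactant stands as a double bond in the product. In the product C5 has four carbon neighbours, and C7 is bonded to sulfur, to C5, to the formyl carbon and to hydrogen, with its configuration defined in the drawing. By reaction energy is meant the difference between the separate, relaxed molecules of the two sides; the energies are electronic, in the gas phase; the geometries come from B3LYP-D3(BJ)/def2-SVP and stay the same at both levels. The reaction energy of this step is -47.9 kcal/mol at M06-2X/def2-TZVP, -53.5 kcal/mol at ωB97M-V/def2-TZVP: a shift of -5.6 kcal/mol. Over 792 counted steps of this class, the median shift is -6.0 kcal/mol, with eight of ten between -6.6 kcal/mol and -5.3 kcal/mol; among those counted, this step lies inside that span. For a further step of this class, the reaction energy at ωB97M-V/def2-TZVP is estimated as the one at M06-2X/def2-TZVP less 6.0 kcal/mol, usually to within 0.7 kcal/mol, as far as that span reaches from the median; the margin tells how well the one level can stand in for the other in this class, not how accurate either is. For this step the rule yields -47.9 kcal/mol less 6.0 kcal/mol, that is -53.9 kcal/mol; the calculation at ωB97M-V/def2-TZVP has -53.5 kcal/mol, 0.4 kcal/mol away, inside the margin.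

How often such an estimate holds was counted on some computed cases of the class; for further cases it may hold less often.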